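I begin with the drawing: `CO[C:1]([C:4](C)=[CH2:3])=[CH2:7].c1coc([CH:8]=[O:2])n1>>CO[C:1]1=[C:4](C)[CH2:3][O:2][C@H:8](c2ncco2)[CH2:7]1`. C1 carries a methoxy group and C4 carries a methyl group. C3 and C7 are bare methylene ends, one at each end of a four-carbon chain. On the other side, C8 is an aldehyde carbon, double-bonded to O2, and it carries a five-membered ring with one oxygen and one nitrogen. Partner A is `[CH2:3]=[C:4](C)[C:1](=[CH2:7])OC`, which bears C1, C3, C4 and C7, and partner B is `[O:2]=[CH:8]c1ncco1`, which bears O2 and C8. The step drawn here, read from left to right, is a hetero-Diels-Alder reaction of a diene with a heterodienophile.

Now the bookkeeping. Two bonds form: C7-C8 and C3-O2. C8-O2 drops to a single bond. C7-C1 and C4-C3 each drop to a single bond, and C1-C4 rises to a double bond. The product ring therefore has six atoms: C1, C4, C3, O2, C8 and C7. The methoxy group and the methyl group end up on the new double bond.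

Three questions stay open. What does the transition state look like? Which partner gives electrons? What does the step cost?

I take the geometry. The transition state is endo, and the reacting atoms form a ring of six atoms there. The saddle point shows lengths of 1.93 Å for C7-C8 and 2.14 Å for C3-O2 at the transition state. Against those I set C7-C8 at 1.53 Å at the product end of the path and C3-O2 at 1.42 Å.

I want bond orders next. Charges are IAO charges and bond orders are Wiberg bond orders in the IAO basis, at B3LYP-D3(BJ)/def2-SVP. The new bonds stand at a C7-C8 bond order of 0.54 at the transition state and a C3-O2 bond order of 0.30. Which of the two has come further? At the transition state, C7-C8 is further along than C3-O2. The two forming bonds have made 42% of their change in bond order on average at the transition state, and this is a central transition state. I note a synchronicity of 0.72 at the transition state. The path has a single stage.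

Next, the electrons. Which partner gives them? Partner A has given up 0.31 e of charge at the transition state, and partner B has taken up 0.31 e of charge at the transition state. And the frontier orbitals? The gap from the HOMO of partner A to the LUMO of partner B at B3LYP-D3(BJ)/def2-SVP, 3.7 eV, is smaller than the gap from the HOMO of partner B to the LUMO of partner A at B3LYP-D3(BJ)/def2-SVP, 7.1 eV.

Now the cost. Unless something else is named, barriers are counted from the separated molecules and given in electronic energy, in the gas phase, at ωB97X-D/def2-TZVP//B3LYP-D3(BJ)/def2-SVP. How high is the barrier? The calculation gives a 19.5 kcal/mol barrier above the separated molecules, in electronic energy at ωB97X-D/def2-TZVP//B3LYP-D3(BJ)/def2-SVP in the gas phase. What does it take to bend each partner into shape? The electronic distortion energy of partner B at B3LYP-D3(BJ)/def2-SVP in the gas phase, 16.3 kcal/mol, is smaller than that of partner A, 24.3 kcal/mol. Once bent, the two meet with an electronic interaction energy of -27.5 kcal/mol between the two distorted partners at the transition state at B3LYP-D3(BJ)/def2-SVP in the gas phase. Where does the step end? The computed end point is a -24.0 kcal/mol reaction energy between the separate, relaxed molecules of the two sides, in electronic energy at ωB97X-D/def2-TZVP//B3LYP-D3(BJ)/def2-SVP in the gas phase.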